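I start with the drawn structures, `CC[C:4](=[O:9])/[C:8](=[C:3](/C)[O:7][C:6](C)=O)c1ccoc1` and `CC[C:4](=[O:9])/[C:8](OC(C)=O)=[C:3](/C)[O:7][C:6](C)=O`. Both have the same frame. C3 carries a methyl group and O7, and O7 carries the acetyl carbon C6. C4 carries an ethyl group and the carbonyl oxygen O9. C8 joins C3 and C4. The one change sits on C8: a 3-furyl group in one member, an acetoxy group in the other.

Now I read the step from the acetoxy member, `CC[C:4](=[O:9])/[C:8](OC(C)=O)=[C:3](/C)[O:7][C:6](C)=O>>CC/[C:4]([O:9][C:6](C)=O)=[C:8](\OC(C)=O)[C:3](C)=[O:7]`. The acetyl carbon C6 moves from O7 to O9. O9-C6 forms. O7-C6 breaks. C4-C8 rises to a double bond. C8-C3 drops to a single bond. C3-O7 rises to a double bond. O9-C4 drops to a single bond. The varied group therefore stands on an atom inside the changing chain of bonds, and C8 is next to both C3 and C4. As drawn, C8 gains and loses bond order only.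

That leaves three open questions. How high is the barrier with each group on C8? Where do O9-C6 and O7-C6 stand at the transition state? Where does the step end?

I take the barrier now. Barriers are counted from the reactant at its lowest located minimum; unless something else is named they are given in electronic energy, in the gas phase, at ωB97M-V/def2-TZVP//B3LYP-D3(BJ)/def2-SVP. In the calculation, from the 3-furyl member to the acetoxy member the barrier in electronic energy above the reactant at its lowest located minimum at ωB97M-V/def2-TZVP//B3LYP-D3(BJ)/def2-SVP in the gas phase goes up by 2.1 kcal/mol, from 13.7 kcal/mol to 15.8 kcal/mol.

Next comes each member's transition state. By bond order is meant the Wiberg bond order in the IAO basis, by charge the IAO charge, at B3LYP-D3(BJ)/def2-SVP. I begin with O9-C6, the new bond. O9-C6 at the transition state of the acetoxy member, 1.76 Å, is longer than that bond at the transition state of the 3-furyl member, 1.72 Å. Then comes the bond that is lost, O7-C6. O7-C6 at the transition state of the 3-furyl member, 1.71 Å, is shorter than that bond at the transition state of the acetoxy member, 1.75 Å.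

Now I set the two bonds side by side inside each member. O9-C6 at the transition state of the 3-furyl member, 1.72 Å, and O7-C6, 1.71 Å, are about the same, and at the transition state of the 3-furyl member, O7-C6 and O9-C6 are about equally far along. O9-C6 at the transition state of the acetoxy member, 1.76 Å, and O7-C6, 1.75 Å, are about the same.

Where does each saddle point stand on its path? The transition state is central in both members.

What about the three atoms that trade the acetyl group? The two members are about the same in the charge on O9, the charge on O7 and the charge on C6, all at the transition state.

Then I go to the end of the step. The reaction energy in electronic energy between the separate, relaxed molecules of the two sides at ωB97M-V/def2-TZVP//B3LYP-D3(BJ)/def2-SVP in the gas phase for the 3-furyl member, 0.3 kcal/mol, and that for the acetoxy member, 0.3 kcal/mol, are about the same.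

I finish with the barriers at the level used for the geometries. The barrier in electronic energy above the reactant at its lowest located minimum at B3LYP-D3(BJ)/def2-SVP in the gas phase for the acetoxy member, 13.6 kcal/mol, is higher than that for the 3-furyl member, 12.2 kcal/mol.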